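`CO[C:5](=[O:2])[CH-:1][N+:6]#[C:8]CC(C)C`

You have four bonds to watch, C8-O2, C5-O2, C1-C5 and C8-N6: which of them has to be made, and which has to be broken? Here is the step as drawn: `CO[C:5](=[O:2])[CH-:1][N+:6]#[C:8]CC(C)C>>CO[c:5]1[o:2][c:8](CC(C)C)[n:6][cH:1]1`. As drawn, from left to right, this step is a ring closure of a C-acyl nitrile ylide to an oxazole. What is the reactant? You can read it as an open chain. C5 is the carbonyl carbon of a methyl ester, with O2 as its carbonyl oxygen and a methoxy group beside it. C5 is bonded to C1, which bears one hydrogen and the formal negative charge. C1 is bonded to N6, which carries the formal positive charge and a triple bond to C8, and C8 bears an isobutyl group. Which bonds change? C8-O2 forms, and no bond breaks. C5-O2 drops to a single bond, C1-C5 rises to a double bond, and C8-N6, triple in the reactant, is drawn double in the product. The new bond closes a ring of O2, C5, C1, N6 and C8, the oxazole `CO[c:5]1[cH:1][n:6][c:8](CC(C)C)[o:2]1`, which has the methoxy group on C5, the isobutyl group on C8 and no formal charge. The geometries come from B3LYP-D3(BJ)/def2-SVP; the barriers, electronic energies in the gas phase, count from the reactant at its lowest located minimum. This step's barrier is 8.8 kcal/mol at B3LYP-D3(BJ)/def2-SVP and 8.6 kcal/mol at B3LYP-D3(BJ)/def2-TZVP: it moves by -0.2 kcal/mol. Computed alike, 53 steps of its class show a median move of +0.3 kcal/mol; between -0.2 kcal/mol and +0.7 kcal/mol fall eight of ten moves: this step lies at the lower edge of that span. Little comes from the class's median move, +0.3 kcal/mol, so look to the allowance; what carries over to a next step computed alike is the barrier at B3LYP-D3(BJ)/def2-SVP plus the class's median, with an allowance of 0.5 kcal/mol, as an estimate of the barrier at B3LYP-D3(BJ)/def2-TZVP: the sum lay that near in eight of ten or more of the steps counted. This step's own barriers, 8.8 kcal/mol at B3LYP-D3(BJ)/def2-SVP and 8.6 kcal/mol at B3LYP-D3(BJ)/def2-TZVP, differ by 0.2 kcal/mol; adding the median gives 9.1 kcal/mol and leaves 0.5 kcal/mol: within the allowance; for this one step adding the median widens the miss. The 53 steps counted include this step.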